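Before any number, what do the drawings themselves settle? The methoxy member is `CO[C@@:6]1(C)[CH:8]=[CH:9][C:5]1=O`, and the (methoxycarbonyl)methyl member is `COC(=O)C[C@@:6]1(C)[CH:8]=[CH:9][C:5]1=O`. Each has a four-membered ring that holds a ketone. Both open in the same way, shown here for the methoxy member: `CO[C@@:6]1(C)[CH:8]=[CH:9][C:5]1=O>>CO/[C:6](C)=[CH:8]/[CH:9]=[C:5]=O`. C5-C6 breaks, C9-C8 drops to a single bond, and C5-C9 and C8-C6 each rise to a double bond. The varied group stands on C6, at one end of the bond that breaks, and a methyl group shares that carbon in both members. The methoxy group is attached to C6 through oxygen. The other group is attached through a methylene carbon that carries the ester group.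

What could someone with these drawings alone say about the barrier? The forecaster pictured the varied group turning outward as C5-C6 stretched. It reasoned that a lone pair on the methoxy oxygen would feed electron density into the breaking bond. The forecaster judged that the ester, one carbon removed from C6, would be unable to donate. It expected that group to behave like an alkyl group and give only weak help. The forecaster concluded that the methoxy member would have the clearly lower barrier, and it put a figure on the gap.

Barriers are counted from the reactant at its lowest located minimum; unless something else is named they are given in electronic energy, in the gas phase, at ωB97M-V/def2-TZVP//B3LYP-D3(BJ)/def2-SVP. On the ordering of the two members, the blind forecast that the methoxy member would have the lower barrier holds: the barrier in electronic energy above the reactant at its lowest located minimum at ωB97M-V/def2-TZVP//B3LYP-D3(BJ)/def2-SVP in the gas phase for the methoxy member, 27.6 kcal/mol, is lower than that for the (methoxycarbonyl)methyl member, 32.0 kcal/mol. The blind forecast of 5.0 kcal/mol for the gap by which the methoxy member would lie below the other, both barriers taken in electronic energy above the reactant at its lowest located minimum at ωB97M-V/def2-TZVP//B3LYP-D3(BJ)/def2-SVP in the gas phase, came out 0.6 kcal/mol too large, which counts as a hit. Stated on its own, the difference is this: the barrier in electronic energy above the reactant at its lowest located minimum at ωB97M-V/def2-TZVP//B3LYP-D3(BJ)/def2-SVP in the gas phase of the methoxy member lies 4.4 kcal/mol below that of the (methoxycarbonyl)methyl member.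

A gap in barriers leaves the structures at the saddle point still to be examined. By bond order is meant the Wiberg bond order in the IAO basis, at B3LYP-D3(BJ)/def2-SVP. What happens at the bond that carries the change? The two members are about the same in the C5-C6 distance and the share of its change in bond order that C5-C6 has made, all at the transition state. Where does the saddle point lie along the path? The transition state is central in both members.

And where does each step end? The reaction energy in electronic energy between the separate, relaxed molecules of the two sides at ωB97M-V/def2-TZVP//B3LYP-D3(BJ)/def2-SVP in the gas phase for the (methoxycarbonyl)methyl member, -1.8 kcal/mol, is higher than that for the methoxy member, -5.6 kcal/mol.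

One check remains, on the method behind the energies. The barrier in electronic energy above the reactant at its lowest located minimum at B3LYP-D3(BJ)/def2-SVP in the gas phase for the methoxy member, 23.3 kcal/mol, is lower than that for the (methoxycarbonyl)methyl member, 27.7 kcal/mol.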